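The bonds to be made and broken carry their atom labels in `C[S@@+:1]([CH2-:5])[CH2:6][CH2:7]CC#N>>C[S:1][CH3:5].N#CC[CH:7]=[CH2:6]`: H7-C5 forms, while H7-C7 and C6-S1 break. As drawn, from left to right, this step is an alpha',beta elimination of a free sulfonium ylide over five centres, the ylide carbon taking the beta hydrogen, giving an alkene and a sulfide. The reactant, `[CH2-:5][S@+:1](C)[CH2:6][CH2:7]CC#N`, is the free ylide. S1 carries the positive formal charge and three carbon substituents: a methyl group, C5 and C6. C5 is a methylene carbon with the negative formal charge. C6 is a methylene carbon joined to C7, and C7 bears H7, a further hydrogen and a cyanomethyl group. S1 is drawn as a stereocentre. The product side holds two neutral molecules. One is dimethyl sulfide, `C[S:1][CH3:5]`, in which C5 carries the former H7 as a methyl group on S1, and S1, with its two methyl groups, is no stereocentre. The other is allyl cyanide, `[CH2:6]=[CH:7]CC#N`, in which C7-C6 rises to a double bond with C6 as its methylene end. The comparison is of electronic energies in the gas phase; one set of geometries, optimised at B3LYP-D3(BJ)/def2-SVP, serves both levels; reaction energies are differences between the separate, relaxed molecules of the two sides. This step's reaction energy reads -28.6 kcal/mol at B3LYP-D3(BJ)/def2-SVP and -25.5 kcal/mol at ωB97M-V/def2-TZVP: a shift of +3.1 kcal/mol. Among the 50 steps counted for this class, the median shift is +3.0 kcal/mol, with eight of ten between +0.4 kcal/mol and +4.4 kcal/mol; this step, one of those counted, lies inside that span. With a further step of this class in hand, the estimate of the reaction energy at ωB97M-V/def2-TZVP is the value at B3LYP-D3(BJ)/def2-SVP plus 3.0 kcal/mol, allowing 2.6 kcal/mol (how far that span reaches from its median); the margin tells how well the one level can stand in for the other in this class, not how accurate either is. On this step: -28.6 kcal/mol plus 3.0 kcal/mol gives -25.6 kcal/mol; the value computed at ωB97M-V/def2-TZVP is -25.5 kcal/mol; the two values lie 0.1 kcal/mol apart, inside the margin.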